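The forecaster had the drawn structures and the list of bonds that change in front of it, and it had no number from the calculation, neither an energy nor a distance. The step as drawn is `C1C[C:5](=[CH2:8])[C:9]1=[CH2:6].FC(F)[CH:3]=[O:1]>>FC(F)[C@@H:3]1[CH2:6][C:9]2=[C:5](CC2)[CH2:8][O:1]1`. As drawn, from left to right, this step is a hetero-Diels-Alder reaction of a diene with a heterodienophile. Partner A is `[CH2:6]=[C:9]1CC[C:5]1=[CH2:8]`, which bears C5, C6, C8 and C9, and partner B is `[O:1]=[CH:3]C(F)F`, which bears O1 and C3.

Partner A carries two methylene ends, C8 and C6, on the neighbouring ring carbons C5 and C9 of a four-membered ring. Partner B is an aldehyde whose carbonyl carbon C3 bears a difluoromethyl group. Two bonds form, C6-C3 and C8-O1, and a six-membered ring closes with O1 in it. C9-C5 rises to a double bond, while C6-C9 and C5-C8 drop to single bonds and C3-O1 drops to a single bond.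

The forecaster reasoned that the four-membered ring would lock the two methylene ends in the reactive arrangement. No conformational cost should then be paid. The forecaster thought the difluoromethyl group would pull electron density from C3 and make that carbon the electrophilic end of partner B. Donation from the diene ends into the carbonyl should be strongest at C3. With a locked diene and an activated aldehyde, the barrier should fall under that of an unactivated hetero cycloaddition. The forecaster expected the carbon-carbon contact to be the tighter one at the transition state, with the carbon-oxygen contact trailing it. Oxygen bonding should develop late, once positive charge had built at the diene end. The forecaster judged the step quite exothermic and expected an early transition state with both forming bonds still long. From these points the forecaster inferred one figure for the barrier and one distance for each forming bond.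

The next question is how high the climb comes out. Energies are given in electronic energy at ωB97X-D/def2-TZVP//B3LYP-D3(BJ)/def2-SVP in the gas phase and a barrier is counted from the separated molecules, unless something else is named. For this step the calculation gives a barrier that comes to 19.4 kcal/mol above the separated molecules, in electronic energy at ωB97X-D/def2-TZVP//B3LYP-D3(BJ)/def2-SVP in the gas phase. The blind forecast of 19.0 kcal/mol for the barrier in electronic energy above the separated molecules at ωB97X-D/def2-TZVP//B3LYP-D3(BJ)/def2-SVP in the gas phase lies 0.4 kcal/mol under the calculated value and counts as a hit. The overall energy balance of the step stands at a -28.5 kcal/mol reaction energy between the separate, relaxed molecules of the two sides, in electronic energy at ωB97X-D/def2-TZVP//B3LYP-D3(BJ)/def2-SVP in the gas phase.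

Turning to the geometry, the optimised transition state has C6-C3 at 1.95 Å at the transition state. The forecast of 2.05 Å for C6-C3 is 0.10 Å longer than the calculated value and counts as a hit. The carbon-oxygen contact comes out as C8-O1 at 2.15 Å. The forecast of 2.45 Å for C8-O1 is 0.30 Å longer than the calculated value. For comparison, the finished ring has C6-C3 at 1.55 Å at the product end of the path, alongside C8-O1 at 1.43 Å.

What do the orbitals of the separate partners look like? The calculation places the HOMO of partner A at -6.2 eV at B3LYP-D3(BJ)/def2-SVP and the LUMO of partner B at -1.9 eV at B3LYP-D3(BJ)/def2-SVP. The gap from the HOMO of partner A to the LUMO of partner B at B3LYP-D3(BJ)/def2-SVP, 4.3 eV, is smaller than the gap from the HOMO of partner B to the LUMO of partner A at B3LYP-D3(BJ)/def2-SVP, 6.8 eV.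

How much charge crosses between the partners, and how far have the bonds come? The charges are IAO charges and the bond orders are of Wiberg's kind, in the IAO basis, at B3LYP-D3(BJ)/def2-SVP. Partner A has given up 0.28 e of charge at the transition state, and partner B has taken up 0.28 e of charge at the transition state. For the carbonyl oxygen, the calculation pairs O1 with a charge of -0.34 e at the reactant end of the path with O1 with a charge of -0.47 e at the transition state.

The two forming bonds show a C6-C3 bond order of 0.52 and a C8-O1 bond order of 0.30. Among the bonds of the old framework, the structure has a C9-C5 bond order of 1.33, a C6-C9 bond order of 1.35 and a C5-C8 bond order of 1.51. In the carbonyl group the figure is a C3-O1 bond order of 1.43. C6-C3 has covered 53% of the way to its product bond order, and C8-O1 has covered 31% of the way to its product bond order. On average the two forming bonds stand at 42% of their change in bond order. At the transition state, C6-C3 is further along than C8-O1. Along the path the bonds change in one stage. As for where the transition state stands along the path, the blind forecast that the transition state would be early does not hold: the transition state is central.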